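Read off the structures as drawn, the case turns on a single position. The hydrogen member is `[CH2:1]=[CH:5][CH:7]=[CH2:8].FC[CH:4]=[O:6]>>FC[C@@H:4]1[CH2:1][CH:5]=[CH:7][CH2:8][O:6]1`: the diene `[CH2:1]=[CH:5][CH:7]=[CH2:8]` meets `[O:6]=[CH:4]CF`, whose carbonyl carbon C4 carries the fluoromethyl group. The methyl member has `[CH2:1]=[CH:5]/[CH:7]=[CH:8]/C` as its diene and the same aldehyde, with a methyl group in place of a hydrogen on C8. The changed group thus sits directly on a reacting atom: C8-O6 forms at that terminus, C1-C4 forms at the other, and a ring of six atoms closes. In the drawn product C5-C7 rises to a double bond, and C1-C5, C7-C8 and C4-O6 each drops to a single bond.

The forecaster reasoned that the fluoromethyl group would leave the aldehyde electron-poor. It pictured the carbon-carbon bond running in advance of the carbon-oxygen bond, with positive charge building on C8. A methyl group on that carbon should donate electron density to it and should lower the barrier. The forecaster expected some penalty where the methyl group meets the oxygen, but it judged that the electronic gain would outweigh this penalty and leave the methyl member with the lower barrier.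

Unless something else is named, an energy here is an electronic energy at ωB97M-V/def2-TZVP on geometries from B3LYP-D3(BJ)/def2-SVP in the gas phase and a barrier is counted from the separated molecules. The blind forecast that the methyl member would have the lower barrier holds: the barrier in electronic energy above the separated molecules at ωB97M-V/def2-TZVP//B3LYP-D3(BJ)/def2-SVP in the gas phase for the hydrogen member, 24.0 kcal/mol, is higher than that for the methyl member, 20.6 kcal/mol. In the calculation, the barrier in electronic energy above the separated molecules at ωB97M-V/def2-TZVP//B3LYP-D3(BJ)/def2-SVP in the gas phase of the methyl member lies 3.4 kcal/mol below that of the hydrogen member. Turning to the size of the gap, the blind forecast of 1.5 kcal/mol for the gap by which the methyl member would lie below the other, both barriers taken in electronic energy above the separated molecules at ωB97M-V/def2-TZVP//B3LYP-D3(BJ)/def2-SVP in the gas phase, came out 1.9 kcal/mol too small, which counts as a hit.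

In each member the reacting atoms form a ring of six atoms at the transition state, and the transition state is exo. The methyl group stands on C8. The bond to ask about is C8-O6, and then C1-C4. By bond order is meant the Wiberg bond order in the IAO basis, at B3LYP-D3(BJ)/def2-SVP. The two members are about the same in the mean share of their change in bond order that the two forming bonds have made, the share of its change in bond order that C1-C4 has made and the share of its change in bond order that C8-O6 has made, all at the transition state. Within the methyl member, at the transition state of the methyl member, C1-C4 is further along than C8-O6. The synchronicity describes how evenly the two forming bonds change, and the synchronicity at the transition state of the methyl member, 0.79, is smaller than that at the transition state of the hydrogen member, 0.86.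

At the end of the path stand `FC[C@@H]1CC=CCO1` and `C[C@H]1C=CC[C@H](CF)O1`, and the reaction energy in electronic energy between the separate, relaxed molecules of the two sides at ωB97M-V/def2-TZVP//B3LYP-D3(BJ)/def2-SVP in the gas phase for the hydrogen member, -29.8 kcal/mol, and that for the methyl member, -30.2 kcal/mol, are about the same. Taken at the level of the geometries themselves, the barrier in electronic energy above the separated molecules at B3LYP-D3(BJ)/def2-SVP in the gas phase for the hydrogen member, 18.1 kcal/mol, is higher than that for the methyl member, 15.0 kcal/mol.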